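`COC(=O)[C@@H:2]([O:6][CH:5]=[CH2:1])[C:3]#[C:4]C`

On C2 sit the ester group and a hydrogen, and the same carbon holds O6 and the alkyne carbon C3. The other alkyne carbon, C4, carries a methyl group. O6 carries a vinyl group, with C5 next to the oxygen and C1 as its methylene end. The step as drawn is `COC(=O)[C@@H:2]([O:6][CH:5]=[CH2:1])[C:3]#[C:4]C>>COC(=O)[CH:2]=[C:3]=[C:4](C)[CH2:1][CH:5]=[O:6]`.

The step drawn here, read from left to right, is a propargyl Claisen-type [3,3]-sigmatropic rearrangement to an allene.

In the computed transition state, the group on the carbon losing its bond to oxygen is pseudo-axial: seen along the breaking bond, it lies nearer than that carbon's hydrogen to the carbon beyond the oxygen; the pseudo-equatorial arrangement was not computed, so this barrier is that of the pseudo-axial arrangement alone and is not shown to be the reaction's lowest.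

Which bonds change? C1-C4 forms and O6-C2 breaks. As drawn, C5-O6 rises to a double bond, C2-C3 rises to a double bond, C1-C5 drops to a single bond, and C3-C4 goes from triple to double. The reacting atoms form a ring of six atoms at the transition state. Its shape is s-cis: the carbonyl group on C2 has its oxygen on the same side of its bond to C2 as the forming double bond C2-C3.

How high should the barrier be, judged from the structures alone? One would expect a thermally allowed step with six electrons moving in a loop and no intermediate. The forecaster reasoned that the ester group on C2 should lower the barrier somewhat. It expected the alkyne to make the ring more linear and to raise the cost slightly. It reasoned that the short span between the alkyne ends should keep the new bond relatively easy to form. The forecaster thought the methyl group on C4 would have little effect.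

And the energy of the whole step? The forecaster reasoned that the strong carbonyl should bring a gain. It expected the allene to offset part of that gain, and it expected conjugation with the ester to add some stabilisation. The forecaster concluded that the step should run downhill.

The level is ωB97M-V/def2-TZVP//B3LYP-D3(BJ)/def2-SVP in the gas phase and the energies are given in electronic energy, unless something else is named; a barrier is counted from the minimum at the reactant end of the path. The calculation places the saddle point at a barrier of 30.0 kcal/mol in electronic energy above the minimum at the reactant end of the path at ωB97M-V/def2-TZVP//B3LYP-D3(BJ)/def2-SVP in the gas phase. The blind forecast of 28.0 kcal/mol for the barrier in electronic energy above the minimum at the reactant end of the path at ωB97M-V/def2-TZVP//B3LYP-D3(BJ)/def2-SVP in the gas phase was 2.0 kcal/mol too low, which counts as a hit.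

What happens to that figure as the vibrations enter? With zero-point energy the calculation has a barrier of 28.8 kcal/mol in electronic energy with zero-point energy above the minimum at the reactant end of the path at ωB97M-V/def2-TZVP//B3LYP-D3(BJ)/def2-SVP in the gas phase. In enthalpy the saddle point stands at a barrier of 28.2 kcal/mol in enthalpy above the minimum at the reactant end of the path at ωB97M-V/def2-TZVP//B3LYP-D3(BJ)/def2-SVP in the gas phase. The harmonic free energy comes to a barrier of 30.8 kcal/mol in free energy (harmonic, 1 atm) above the minimum at the reactant end of the path at ωB97M-V/def2-TZVP//B3LYP-D3(BJ)/def2-SVP in the gas phase. On the molar standard state it comes to a barrier of 30.8 kcal/mol in free energy (harmonic, 1 M) above the minimum at the reactant end of the path at ωB97M-V/def2-TZVP//B3LYP-D3(BJ)/def2-SVP in the gas phase.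

The treatment of low modes after Grimme gives each vibration an entropy between that of a harmonic oscillator and that of a free rotor, the softer the vibration the closer to the rotor, while zero-point energy and enthalpy stay harmonic. Under this treatment the free energy gives a barrier of 29.8 kcal/mol in free energy (low modes after Grimme, 1 atm) above the minimum at the reactant end of the path at ωB97M-V/def2-TZVP//B3LYP-D3(BJ)/def2-SVP in the gas phase. The molar standard state then gives a barrier of 29.8 kcal/mol in free energy (low modes after Grimme, 1 M) above the minimum at the reactant end of the path at ωB97M-V/def2-TZVP//B3LYP-D3(BJ)/def2-SVP in the gas phase.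

What do other levels make of the same structures? On the geometries optimised at B3LYP-D3(BJ)/def2-SVP, the saddle point's and those of the minima on both sides, the barrier in electronic energy above the minimum at the reactant end of the path in the gas phase comes to 23.7 kcal/mol at B3LYP-D3(BJ)/def2-SVP, 22.3 kcal/mol at B3LYP-D3(BJ)/def2-TZVP, 26.8 kcal/mol at PBE0-D3(BJ)/def2-SVP, 31.2 kcal/mol at ωB97X-D/def2-SVP and 30.0 kcal/mol at ωB97M-V/def2-TZVP. Three comparisons start from the level that produced the geometries. First, set against B3LYP-D3(BJ)/def2-SVP, B3LYP-D3(BJ)/def2-TZVP//B3LYP-D3(BJ)/def2-SVP lowers the barrier, counted from the minimum at the reactant end of the path, by 1.4 kcal/mol, both in electronic energy in the gas phase. Next, set against B3LYP-D3(BJ)/def2-SVP, PBE0-D3(BJ)/def2-SVP//B3LYP-D3(BJ)/def2-SVP raises the barrier, counted from the minimum at the reactant end of the path, by 3.1 kcal/mol, both in electronic energy in the gas phase. Finally, set against B3LYP-D3(BJ)/def2-SVP, ωB97X-D/def2-SVP//B3LYP-D3(BJ)/def2-SVP raises the barrier, counted from the minimum at the reactant end of the path, by 7.5 kcal/mol, both in electronic energy in the gas phase.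

Where does the step lead? The path closes with a -26.1 kcal/mol reaction energy in electronic energy between the minima at the two ends of the path at B3LYP-D3(BJ)/def2-SVP in the gas phase. Beside it stands a -24.7 kcal/mol reaction energy in electronic energy between the minima at the two ends of the path at ωB97M-V/def2-TZVP//B3LYP-D3(BJ)/def2-SVP in the gas phase. The blind forecast of -14.0 kcal/mol for the reaction energy in electronic energy between the minima at the two ends of the path at ωB97M-V/def2-TZVP//B3LYP-D3(BJ)/def2-SVP in the gas phase was 10.7 kcal/mol too high.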